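`[CH:3]#[N+:4][NH-:5].CN(C)[CH:6]=[CH2:1]`

The dimethylamino group sits on C6 of the alkene, and every other group on the reacting atoms is hydrogen: `[CH:3]#[N+:4][NH-:5].CN(C)[CH:6]=[CH2:1]>>CN(C)[C@@H:6]1[CH:3]=[N:4][NH:5][CH2:1]1`. The step drawn here, read from left to right, is a 1,3-dipolar cycloaddition of a nitrile imine to an alkene. The nitrile imine `[CH:3]#[N+:4][NH-:5]` is a chain of three heavy atoms. C3 at one end carries one hydrogen and is triple-bonded to N4. N4 carries no hydrogen and a formal positive charge, while N5 at the other end carries one hydrogen and a formal negative charge, so the molecule as a whole is neutral. The alkene `CN(C)[CH:6]=[CH2:1]` has two carbons joined by a double bond. C6 bears one hydrogen and the nitrogen of the dimethylamino group, and C1 is a methylene end with two hydrogens. Each end of the chain meets one carbon of the alkene: C3 pairs with C6, and N5 pairs with C1. Two bonds form, C3-C6 and N5-C1. C6-C1 drops to a single bond, and C3-N4 drops from the triple bond as drawn to a double bond. The two methyl groups and the nitrogen that holds them stand outside the bonds that change, and every hydrogen stays on the atom that carries it in the reactants. At the saddle point the reacting atoms C3, N4, N5, C1 and C6 form a ring of five atoms. The product `CN(C)[C@@H:6]1[CH:3]=[N:4][NH:5][CH2:1]1` is neutral with no formal charges and contains a new ring of five atoms, closed by the two new bonds. In that ring C6 bears the dimethylamino group and one hydrogen and is drawn with a defined configuration, and C1 is a ring methylene. Geometries from B3LYP-D3(BJ)/def2-SVP; on them electronic energies in the gas phase, barriers from the separated molecules. +2.0 kcal/mol: by so much this step's barrier moves from B3LYP-D3(BJ)/def2-SVP, 8.9 kcal/mol, to B3LYP-D3(BJ)/def2-TZVP, 10.9 kcal/mol. For that change the class's median is +2.6 kcal/mol over 173 steps computed alike; eight of ten lie between +2.1 kcal/mol and +3.9 kcal/mol; this step lies under the lower end of that span. Add the class's median to a barrier at B3LYP-D3(BJ)/def2-SVP: in eight of ten or more of these steps the sum lay within 1.3 kcal/mol of the barrier at B3LYP-D3(BJ)/def2-TZVP; on a next step of the class allow for as much. This step's own sum, 11.5 kcal/mol, misses its barrier at B3LYP-D3(BJ)/def2-TZVP by 0.6 kcal/mol: within the allowance; that allowance is the span's longer side: a step can lie beyond the nearer end of the span and within the allowance; taken as it is, the barrier at B3LYP-D3(BJ)/def2-SVP misses that at B3LYP-D3(BJ)/def2-TZVP by 2.0 kcal/mol; this step is one of the 173 steps counted.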